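The bonds at stake in `O=C[C:7]#[N+:6][S-:4].O=C(c1ccco1)[CH:9]=[CH2:8]>>O=C[C:7]1=[N:6][S:4][C@@H:9](C(=O)c2ccco2)[CH2:8]1` are these: C7-C8 and S4-C9 form, C8-C9 drops to a single bond, and C7-N6, a triple bond as drawn on the left, stands as a double bond on the right. No bond breaks outright.

The reactant with the labels S4, N6 and C7 is a nitrile sulfide: a chain of three atoms, with a formal positive charge on N6 and a formal negative charge on S4. A formyl group stands on C7. The other reactant is a ketone whose carbonyl carbon carries a furan ring on one side and a vinyl group on the other. C9 is the vinyl carbon attached to that carbonyl, and C8 is the methylene end.

S4 and C7 are the two ends of the chain, and C8 and C9 are the two ends of the alkene, so joining end to end closes a ring. Two pairings can be drawn for that closure. The one here joins S4 to C9, the carbon bearing the ketone, and C7 to the methylene carbon C8.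

The ring of the product has five atoms: S4, N6, C7, C8 and C9. The nitrogen-sulfur bond is single on both sides of the arrow, and the formal charges are gone from the drawing. C7 keeps the formyl group. C9 keeps the ketone and is now a stereocentre, drawn as one enantiomer. C8 has two hydrogens on both sides of the arrow, and C9 has one. The furan ring and both carbonyl groups pass through unchanged as drawn, and every atom of both reactants stands in the product. Both new bonds belong to the same step.

How high is the barrier to this ring closure?

Each number in a solvent rests on single points at the gas-phase geometries, in electronic energy at B3LYP-D3(BJ)/def2-SVP, and is set against the gas phase; the barrier is counted from the complex of the two partners; up to 0.5 kcal/mol counts as about the same. For this ring closure the calculation finds a barrier of 6.0 kcal/mol in the gas phase. In acetonitrile the conductor-like model lowers the barrier by 1.2 kcal/mol and SMD lowers it by 0.9 kcal/mol. In toluene the conductor-like model lowers the barrier by 0.6 kcal/mol and SMD lowers it by 0.2 kcal/mol: the second counts as about the same as in the gas phase. In the conductor-like model the barrier comes out 0.6 kcal/mol lower in acetonitrile than in toluene. The charges are IAO charges. The labelled atoms are the sulfur S4, the nitrogen N6 and the carbon C7 of the nitrile sulfide and the alkene carbons C8 and C9 of the ketone; at them C7-C8 and S4-C9 form, C8-C9 drops to a single bond, and C7-N6 goes from a triple bond to a double bond as drawn. At the transition state the labelled atoms bear 0.14 e more charge, signs aside, than at the reactant end of the path. Of every 100 steps computed alike whose labelled atoms bear over 0.10 e more charge, signs aside, at the transition state, acetonitrile in the conductor-like model lowers the barrier in 62, leaves it about the same in 21 and raises it in 17: this step is one of the 62 with the lower barrier; in SMD acetonitrile lowers this step's barrier.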